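At the reactant end of the path, before any bond has started to change, two partners are present and each still carries its drawn bonds. The reaction as drawn is `C/[C:1](C1CC1)=[S+:5]\[O-:3].FC(F)(F)[C:2]#[CH:6]>>C[C@:1]1(C2CC2)[S:5][O:3][C:2](C(F)(F)F)=[CH:6]1`. One partner is `C/[C:1](C1CC1)=[S+:5]\[O-:3]`. Its carbon C1 carries a methyl group and a cyclopropyl group and stands in a double bond to S5. S5 bears a formal positive charge and a single bond to O3, and O3 bears a formal negative charge. The other partner is `FC(F)(F)[C:2]#[CH:6]`, a terminal alkyne in which C2 and C6 share a triple bond. C6 carries one hydrogen, and C2 carries a trifluoromethyl group. The product is `C[C@:1]1(C2CC2)[S:5][O:3][C:2](C(F)(F)F)=[CH:6]1`. The step drawn here, read from left to right, is a 1,3-dipolar cycloaddition of a sulfine (a thiocarbonyl oxide) to an alkyne.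

Reading the labels across the arrow gives the new connections. A new bond C1-C6 forms between the sulfine carbon and the alkyne carbon that carries the hydrogen. A new bond O3-C2 forms between the sulfine oxygen and the alkyne carbon that carries the trifluoromethyl group. These are the two bonds that form in this step, and they join the alkyne to both ends of the chain C1, S5, O3. C1-S5 drops to a single bond. C6-C2 goes from a triple bond to a double bond, and it is the one double bond in the ring of the product. S5-O3 is drawn as a single bond on both sides of the arrow, and the formal charges on S5 and O3 are gone from the product.

The groups at the reacting atoms stay where they stand. C1 keeps its methyl group and its cyclopropyl group, so in the product it is bonded to four different groups, the other two being S5 and C6, and it is drawn with one configuration. C2 keeps its trifluoromethyl group and now stands beside O3. C6 keeps its hydrogen and stands between C1 and C2. At the saddle point the reacting atoms form a ring of five atoms.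

Counted from the complex of the two partners, the energies are electronic, at B3LYP-D3(BJ)/def2-SVP in the gas phase; how far a bond has come is measured by the share made of its change in Wiberg bond order from end to end of the path. 17.0 kcal/mol is the barrier, -58.0 kcal/mol the reaction energy. At the saddle point C1-C6 measures 2.30 Å (bond order 0.31) and O3-C2 measures 2.05 Å (bond order 0.32). 30%: so far, on the mean, the two forming bonds have come at the saddle point; over 405 steps of the class, computed alike, the median is 30%, and the middle eight tenths run from 28% to 31%: this step lies at that median. These steps split at their median reaction energy, -57.5 kcal/mol: the more downhill half has its saddle points at a median of 29%, the other half at 30%: within a point of each other: in this class the two halves do not part; this step is of the more downhill half. Three classes, computed alike and ordered by their median reaction energies, each with that median and, behind it, the median of how far the bonds have come at its saddle points: this step's own class, 405 steps: -57.5 kcal/mol, 30%; 195 steps of the kind a rearrangement of an isocyanide to a nitrile: -19.3 kcal/mol, 61%; 90 steps of the kind a retro-Diels-Alder loss of an alkyne from a 7-oxanorbornadiene to a furan: +11.2 kcal/mol, 60%. Eight of ten or more of the steps of this step's class keep within 2 points of its median; allow for as much on a next step of the class. Oxidised sulfur needs a larger basis than def2-SVP. On the same geometries the more reliable ωB97M-V/def2-TZVP gives this step a barrier of 23.8 kcal/mol and a reaction energy of -49.8 kcal/mol. At ωB97M-V/def2-TZVP the median reaction energy for this step's class would be about -50 kcal/mol in place of -57.5 kcal/mol.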